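How high is the barrier in this step, `O(C[CH:6]=[CH2:1])c1c(C)ccc(NS(=O)(=O)c2ccc(-c3ccccc3)cc2)[c:4]1>>c1(ccc(-c2ccccc2)cc1)S(=O)(Nc1ccc(C)c2OC[CH:6][CH2:1][c:4]21)=O`, and how long is the forming bond at the transition state?

Look at the drawn groups first. The radical sits on C4, a carbon of the benzene ring. One neighbour of C4 bears the sulfonamide nitrogen, and the other bears the ether oxygen. That oxygen is tied through a methylene group to C6, and C6 carries the terminal alkene carbon C1. One bond forms, C1-C4, and C1-C6 drops to a single bond. In the product the radical sits on C6.

The reaction is a six-membered ring closure by an aryl radical on an allyl group.

From the structures one would expect an aryl sigma radical to add to an unactivated alkene with little intrinsic barrier. The forecaster pictured an early transition state with a long forming bond and little change in the alkene. The forecaster reasoned that the tether must swing C1 into the plane of the aryl ring, and that this should cost some energy and rotational freedom. The forecaster judged that the ring constraint should shorten the forming bond slightly compared with an open addition.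

Now take the transition state. The computed structure has C1-C4 at 2.31 Å at the saddle.

The forecast of 2.32 Å for C1-C4 came out 0.01 Å too long.

In the product the new bond shows C1-C4 measuring 1.51 Å at the path's product end. For the alkene bond, the three structures give C1-C6 measuring 1.32 Å at the path's reactant end, C1-C6 measuring 1.34 Å at the saddle and C1-C6 measuring 1.48 Å in the path's last minimum.

So how high does the barrier lie? Values are gas-phase electronic energy, measured from the path's first minimum. The structures and energies rest on OrbMol v2, which is a neural network potential. For this step the calculation finds a 5.9 kcal/mol barrier. The path began from one starting conformer.

The blind forecast of 7.5 kcal/mol for the barrier lay 1.6 kcal/mol too high.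

And where does the step finish? The energy balance comes out as a -41.1 kcal/mol reaction energy between the minima at either end. The potential imitates ωB97M-V/def2-TZVPD.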